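A tert-butyl group sits at one end of the chain you see here, and a vinyl group at the other: `CC(C)(C)[C:3]#[N+:4][N-:7][CH:9]=[CH2:1]>>CC(C)(C)[C:3]1=[N:4][N:7]=[CH:9][CH2:1]1`. The step drawn here, read from left to right, is a 1,5-electrocyclisation of an N-vinyl nitrile imine.

What is the reactant? It is one open chain, and you can walk along it atom by atom. C3 carries the tert-butyl group and no hydrogen, and a triple bond joins it to N4. N4 bears a formal positive charge, and its neighbour N7 bears a formal negative charge. N7 has two neighbours, N4 and C9, and it carries the vinyl group through C9. C9 has one hydrogen and a double bond to C1, and C1 is the methylene end of the chain, with two hydrogens.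

Which atoms meet? The two ends of the chain, C3 and C1. One bond forms, C3-C1, and no bond breaks; what remains are changes of bond order. C9-C1 drops to a single bond. N7-C9 rises to a double bond. C3-N4 is a triple bond on the left and a double bond on the right.

Does any hydrogen move? No: C9 has its one hydrogen on both sides, and C1 its two. The tert-butyl group stays on C3 throughout, and its bond to C3 is a single bond on both sides.

And what is new in the product? It has a five-membered ring, closed by C3-C1, and it carries no formal charges. C1 is now a ring methylene, bonded to both C3 and C9.

Gas phase, electronic energies, barriers from the reactant at its lowest located minimum; the geometries come from B3LYP-D3(BJ)/def2-SVP. -3.6 kcal/mol: by so much this step's barrier moves from M06-2X/def2-TZVP, 17.4 kcal/mol, to ωB97M-V/def2-TZVP, 13.8 kcal/mol. Over 100 steps of the class, computed alike, that change has a median of -4.1 kcal/mol; its middle eight tenths run from -5.1 kcal/mol to -3.7 kcal/mol: this step lies over the upper end of that span. In eight of ten or more of these steps the class's median, added to the barrier at M06-2X/def2-TZVP, gave the barrier at ωB97M-V/def2-TZVP to within 1.0 kcal/mol: on a next step of the class computed alike allow for that much. This step's own sum, 13.3 kcal/mol, misses its barrier at ωB97M-V/def2-TZVP by 0.5 kcal/mol: within the allowance; that allowance is the span's longer side: a step can lie beyond the nearer end of the span and within the allowance; without the median added the miss is 3.6 kcal/mol; this step is itself among the 100 steps counted.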